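Bonds to make and break come straight off the drawing, `N[O:4][C:7](=[O:9])/[CH:1]=[CH:8]\N>>N[O:4][CH:8](N)[CH:1]=[C:7]=[O:9]`: C8-O4 is the new one, C7-O4 is the one that goes. In this step a carbon-oxygen bond forms, a carbon-oxygen bond breaks, a carbon-carbon single bond becomes a double bond and a carbon-carbon double bond becomes a single bond; the steps of its class, steps that start from one molecule, taken from two public data sets and computed anew, all share this pattern of bonds between the same elements. The class takes in which changing bonds share an atom and leaves out all else in a structure; in size the members go up to 10 non-hydrogen atoms. The reactant is one open chain. C7 is a carbonyl carbon, double-bonded to O9 and singly bonded to O4 and C1. O4 in turn bears an amino group, giving an ester whose oxygen carries nitrogen. C1 is double-bonded to C8; each bears one hydrogen, and C8 also bears a second amino group. As drawn, C7 and that second amino group stand cis across the C1-C8 double bond. O4 passes, with its amino group, from C7 to C8. C1-C8 drops to a single bond and C7-C1 rises to a double bond. At the saddle point O4, C7, C1 and C8 form a ring of four atoms, and O9 lies outside it. The product is a ketene: C7 now has two neighbours, C1 and O9, each double-bonded to it, and C8 is a saturated carbon bearing hydrogen, the amino group, O4 and C1. Counted from the minimum at the reactant end of the path: electronic energies, gas phase, geometries from B3LYP-D3(BJ)/def2-SVP throughout. This step's barrier is 52.1 kcal/mol at B3LYP/def2-SVP and 51.4 kcal/mol at B3LYP-D3(BJ)/def2-SVP: it moves by -0.7 kcal/mol. In its class, 302 steps computed alike, the same change comes to -0.4 kcal/mol in the median and to between -1.1 kcal/mol and +0.2 kcal/mol in eight of ten: this step lies inside that span. The class's median move is small, -0.4 kcal/mol, so it is the allowance that counts; what carries over to a next step computed alike is the barrier at B3LYP/def2-SVP plus the class's median, with an allowance of 0.7 kcal/mol, as an estimate of the barrier at B3LYP-D3(BJ)/def2-SVP: the sum lay that near in eight of ten or more of the steps counted. This step's own barriers, 52.1 kcal/mol at B3LYP/def2-SVP and 51.4 kcal/mol at B3LYP-D3(BJ)/def2-SVP, differ by 0.7 kcal/mol; the sum with the median, 51.7 kcal/mol, is 0.3 kcal/mol off, within the allowance. This step is one of the 302 steps counted.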